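What actually changes in this step, atom by atom, and what can I carry from it to a further step of the same kind?

Start with the groups on the reacting atoms, read straight off the drawing: `CO[B:5](OC)[CH2:4]/[CH:3]=[CH:6]/c1ccc(Br)cc1>>CO[B:5](OC)[C@H:6](c1ccc(Br)cc1)[CH:3]=[CH2:4]`. Boron B5 carries two methoxy groups, each bonded through its oxygen, and C6 carries a para-bromophenyl ring and one hydrogen. As drawn, from left to right, this step is a 1,3-borotropic shift of an allylboron compound.

Take the left side first. The molecule there is a boron compound with a three-carbon chain on boron. B5 is bonded to C4, a methylene carbon. C4 is bonded to C3, which bears one hydrogen, and C3 is joined to C6 by a double bond drawn with the E geometry. The ring is attached directly to that double bond, and this molecule has no stereocentre.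

On the right side stands an isomer of it, with the same atoms connected differently. One bond to boron forms and one breaks: B5-C6 is the new bond, and B5-C4 is lost. Boron passes from C4 to C6, the opposite end of the chain. In the carbon chain, C3-C6 drops to a single bond and C4-C3 rises to a double bond, which leaves C4 as a methylene end on a terminal alkene. C6 now has four different partners: B5, the ring, hydrogen and C3. It is a stereocentre, and the product is drawn as one enantiomer. C6 also stands between the ring and the new double bond.

The comparison is of electronic energies in the gas phase; both levels are run on one set of geometries, from B3LYP-D3(BJ)/def2-SVP; reaction energies are differences between the reactant and the product, each at its lowest located minimum. For this step the calculation gives a reaction energy of 7.9 kcal/mol at B3LYP/def2-SVP and of 5.7 kcal/mol at B3LYP-D3(BJ)/def2-SVP, a shift of -2.2 kcal/mol. Within the class, over 211 counted steps, the median shift is -1.9 kcal/mol, with eight of ten between -2.9 kcal/mol and -0.8 kcal/mol; this step is among those counted and lies inside that span. For a further step in this class, the class's rule gives its reaction energy at B3LYP-D3(BJ)/def2-SVP as the one at B3LYP/def2-SVP less 1.9 kcal/mol; the margin is 1.1 kcal/mol (how far the span above reaches from its median); that margin is on the change of level alone. For this step the rule yields 7.9 kcal/mol less 1.9 kcal/mol, that is 6.0 kcal/mol, against 5.7 kcal/mol at B3LYP-D3(BJ)/def2-SVP, a gap of 0.3 kcal/mol, inside the margin.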